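What did the forecaster think on seeing `C=C[C:2](=O)/[N:4]=[CH:7]/N` beside `C=CC=O` and `N#CN`? The forecaster pictured a single four-centre fragmentation. It reasoned that the hydrogen would be handed from one carbon to the other inside a ring of four atoms.

What do the drawn structures themselves say? In the reactant H7 sits on C7, and N4 joins C7 to the carbonyl carbon C2. In the products the former H7 sits on C2, and C7 and N4 belong to a separate molecule with a triple bond between them. Between the two pictures C2-H7 forms, C7-H7 breaks and C2-N4 breaks. The labelled reaction is `C=C[C:2](=O)/[N:4]=[CH:7]/N>>C=C[CH:2]=O.N[C:7]#[N:4]`.

How costly did the forecaster expect this to be? The forecaster argued that a ring of four atoms would force the hydrogen into a sharply bent transfer with poor overlap at both carbons. It reasoned that the vinyl group would do nothing for the saddle point, and that the amino group could only partly help while C7 goes from trigonal to linear. The forecaster thought that the conjugation of N4 with the carbonyl group would be given up as well. It expected the barrier to be the kind that belongs to four-centre hydrogen shifts.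

Where did the forecaster expect the hydrogen to be? The forecaster pictured it roughly in the middle between the two carbons. It assumed a reaction close to thermoneutral, and it concluded that the transition state would be central.

What does the geometry at the saddle point look like? The calculation gives lengths of 1.43 Å for C2-H7 and 1.41 Å for C7-H7 and 1.93 Å for C2-N4 at the transition state. On the two bonds to hydrogen: C2-H7 at the transition state, 1.43 Å, and C7-H7, 1.41 Å, are about the same.

How far has each bond changed there? A word on the measures used: the bond orders are of Wiberg's kind, in the IAO basis and the charges are IAO charges, at B3LYP-D3(BJ)/def2-SVP on the data set's geometries. The calculation finds C2-H7 with a bond order of 0.39 at the transition state, C7-H7 with a bond order of 0.38 and C2-N4 with a bond order of 0.41. The bond that ends as the triple bond appears as C7-N4 with a bond order of 2.08. In shares of the whole change, C2-H7 stands at 43% of its change in bond order, and C2-N4 stands at 64% of its change in bond order. For the hydrogen's old bond, C7-H7 stands at 58% of its change in bond order. On the two bonds at C2: at the transition state, C2-N4 is further along than C2-H7. Averaged, the three forming and breaking bonds have made 55% of their change in bond order on average at the transition state.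

How is the charge spread over the four ring atoms? The calculation puts a charge of -0.01 e on H7 and a charge of 0.23 e on C7. Beside these stand a charge of -0.39 e on N4 and a charge of 0.39 e on C2.

How high is the saddle point? For the energies, the level is B3LYP-D3/TZVP in the gas phase and the energies are given in electronic energy, unless something else is named; a barrier is counted from the reactant as the data set optimised it on its own. The RGD1 data set reports no path followed from this saddle point at a DFT level; it assigned the saddle point to this reaction with a trained classifier; the energies, at B3LYP-D3/TZVP, are the set's own, and the bond orders and charges are ours, at B3LYP-D3(BJ)/def2-SVP on the set's geometries. The calculation gives a barrier in electronic energy at B3LYP-D3/TZVP in the gas phase (above the reactant as the data set optimised it on its own) that comes to 89.3 kcal/mol. For the two sides it gives a 27.5 kcal/mol reaction energy in electronic energy at B3LYP-D3/TZVP in the gas phase (between the molecules of the two sides, each as the data set optimised it on its own). At this level, and counted this way, the reaction is further uphill than the forecaster assumed. The way back has a 61.7 kcal/mol reverse barrier in electronic energy at B3LYP-D3/TZVP in the gas phase (above the separate products, each as the data set optimised it on its own).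

What became of each item of the forecast? On the new bond to hydrogen: the blind forecast of 1.35 Å for C2-H7 at the transition state was 0.08 Å too short, which counts as a hit. On the old one: the forecast of 1.45 Å for C7-H7 was 0.04 Å too long, which counts as a hit. On the look of the saddle point: the blind forecast that the transition state would be central holds: this is a central transition state. On the height: the blind forecast of 65.0 kcal/mol for the barrier in electronic energy at B3LYP-D3/TZVP in the gas phase (above the reactant as the data set optimised it on its own) was 24.3 kcal/mol too low.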